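In `CO/[CH:9]=[CH:8]/[CH:4]=[CH:1]/C` a methoxy group sits on C9 at one end of the diene chain and a methyl group on C1 at the other, with C8 and C4 between them. In `CC(=O)[C:2]#[CH:3]` an acetyl group sits on C2 of the triple bond, and the other alkyne carbon, C3, carries a hydrogen. The reaction as drawn is `CO/[CH:9]=[CH:8]/[CH:4]=[CH:1]/C.CC(=O)[C:2]#[CH:3]>>CO[C@H:9]1[CH:8]=[CH:4][C@@H:1](C)[C:2](C(C)=O)=[CH:3]1`.

As drawn, from left to right, this step is a Diels-Alder reaction with an alkyne as the dienophile.

Turning an acyl group about its bond to the alkyne carbon can give more than one saddle point, and only one of them is given here, so its barrier is not shown to be the lowest; in a check of twelve reactions of ester and ketone alkynes (b3lyp-d3bj with def2-svp, three starts each, one group turned) two or three were found, the next about as high as the lowest on ten.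

Two bonds form, C1-C2 and C9-C3, and they close a ring of six atoms. In that ring C4-C8 rises to a double bond, while C1-C4 and C8-C9 drop to single bonds. C2-C3, drawn as a triple bond on the left, stands as a double bond on the right, with the acetyl group still on C2. C1 keeps its methyl group and C9 its methoxy group, and both are now saturated ring carbons. At the transition state the reacting atoms form a ring of six atoms.

The forecaster reasoned that the methoxy group would act as a strong donor and would raise the electron density at C1. It reasoned that the acetyl group would polarise the alkyne and make C3 the electrophilic site. The orientation as drawn would then pair the most nucleophilic diene carbon with C2, and the forecaster judged that this pairing would cost some barrier. An alkyne should also react somewhat less readily than an alkene, and the methyl group on C1 should add a mild cost. The forecaster reasoned that a weak pi bond of the alkyne would be converted in the step, and it expected an exothermic reaction.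

For the numbers, here the level is ωB97M-V/def2-TZVP//B3LYP-D3(BJ)/def2-SVP in the gas phase, energies are told in electronic energy and a barrier is measured from the separated molecules, save where something else is named. The calculation arrives at a barrier of 18.0 kcal/mol in electronic energy above the separated molecules at ωB97M-V/def2-TZVP//B3LYP-D3(BJ)/def2-SVP in the gas phase. The blind forecast of 22.0 kcal/mol for the barrier in electronic energy above the separated molecules at ωB97M-V/def2-TZVP//B3LYP-D3(BJ)/def2-SVP in the gas phase was 4.0 kcal/mol too high.

On the same geometries, the barrier in electronic energy above the separated molecules in the gas phase, always with the saddle point and the minima on both sides as optimised at B3LYP-D3(BJ)/def2-SVP, comes to 11.1 kcal/mol at B3LYP-D3(BJ)/def2-SVP, 17.4 kcal/mol at M06-2X/def2-TZVP, 18.8 kcal/mol at ωB97X-D/def2-TZVP and 18.0 kcal/mol at ωB97M-V/def2-TZVP. Two differences can be read along this row. Set against B3LYP-D3(BJ)/def2-SVP, M06-2X/def2-TZVP//B3LYP-D3(BJ)/def2-SVP raises the barrier, counted from the separated molecules, by 6.3 kcal/mol; both barriers are in electronic energy in the gas phase. In the same way, set against B3LYP-D3(BJ)/def2-SVP, ωB97X-D/def2-TZVP//B3LYP-D3(BJ)/def2-SVP raises the barrier, counted from the separated molecules, by 7.7 kcal/mol; both barriers are in electronic energy in the gas phase.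

A change of medium comes last. At B3LYP-D3(BJ)/def2-SVP, in electronic energy, a conductor-like polarizable continuum model of acetonitrile in place of the gas phase moves the barrier, counted from the separated molecules, by 0.8 kcal/mol: the two values count as about the same, and at B3LYP-D3(BJ)/def2-SVP, in electronic energy, the SMD (solvation model based on density) continuum model of acetonitrile in place of the gas phase moves the barrier, counted from the separated molecules, by 0.9 kcal/mol: the two values count as about the same. For the other solvent, at B3LYP-D3(BJ)/def2-SVP, in electronic energy, a conductor-like polarizable continuum model of toluene in place of the gas phase moves the barrier, counted from the separated molecules, by 0.5 kcal/mol: the two values count as about the same, and at B3LYP-D3(BJ)/def2-SVP, in electronic energy, the SMD (solvation model based on density) continuum model of toluene in place of the gas phase moves the barrier, counted from the separated molecules, by 0.8 kcal/mol: the two values count as about the same.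

The path closes with a reaction energy that comes to -59.6 kcal/mol in electronic energy between the minima at the two ends of the path at ωB97M-V/def2-TZVP//B3LYP-D3(BJ)/def2-SVP in the gas phase. The optimisation method returns a reaction energy that comes to -58.1 kcal/mol in electronic energy between the minima at the two ends of the path at B3LYP-D3(BJ)/def2-SVP in the gas phase. The step also has a reaction energy that comes to -61.8 kcal/mol in electronic energy between the separate, relaxed molecules of the two sides at ωB97M-V/def2-TZVP//B3LYP-D3(BJ)/def2-SVP in the gas phase. The blind forecast of -45.0 kcal/mol for the reaction energy in electronic energy between the separate, relaxed molecules of the two sides at ωB97M-V/def2-TZVP//B3LYP-D3(BJ)/def2-SVP in the gas phase was 16.8 kcal/mol too high.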